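The bonds to make and to break, by atom label, can be read from this drawing: `C[CH:5]=[C:7]=O.O=[C:3]=[CH:9]Br>>C[C@@H:5]1[C:7](=O)[C@@H:9](Br)[C:3]1=O`. As drawn, from left to right, this step is a [2+2] cycloaddition of two ketenes to a cyclobutane-1,3-dione. On the left stand two separate molecules: methylketene, `C[CH:5]=[C:7]=O`, and bromoketene, `O=[C:3]=[CH:9]Br`. In methylketene C5 carries the methyl group and C7 is the carbonyl carbon. In bromoketene C9 carries the bromine and C3 is the carbonyl carbon. The new bond C5-C3 joins the methyl-bearing carbon to the carbonyl carbon of bromoketene. The new bond C7-C9 joins the carbonyl carbon of methylketene to the bromine-bearing carbon. C5-C7 drops to a single bond, and C9-C3 drops to a single bond. The right side is one molecule, `C[C@H:5]1[C:3](=O)[C@H:9](Br)[C:7]1=O`, built on a four-membered ring of carbon atoms. The methyl group and the bromine end on opposite corners of that ring, with a carbonyl carbon on either side of each. C5 and C9 are drawn as stereocentres in the product. Throughout this class two molecules become one; geometries, harmonic frequencies and energies are all computed at B3LYP-D3(BJ)/def2-SVP in the gas phase; both reaction energies are differences between the separate, relaxed molecules of the two sides, product side less reactant side; free energies are for ideal gases at 298.15 K, each species at 1 atm. A correction of +16.0 kcal/mol leads from this step's reaction energy of -31.6 kcal/mol in electronic energy to -15.6 kcal/mol in free energy. Two molecules end as one, so free motion has turned into vibration: the entropy term alone comes to +13.4 kcal/mol; the remaining +2.6 kcal/mol of the correction comes from zero-point energy and thermal enthalpy. Class aside, over 22,021 computed steps in which two molecules become one, none larger than 28 non-hydrogen atoms, the median of the corrections is +18.1 kcal/mol and four in five fall between +16.1 kcal/mol and +19.7 kcal/mol; without a class to go by, the estimate is the electronic reaction energy plus 18.1 kcal/mol, give or take 2.0 kcal/mol. That count is mostly of cycloadditions, though, and a whole class of any kind can lie outside its margin, often at about 15 kcal/mol. Counting this class alone, 52 steps give a median correction of +16.6 kcal/mol, four in five between +15.8 kcal/mol and +17.3 kcal/mol; this step lies inside that range. For a further step of the class: add 16.6 kcal/mol to its electronic reaction energy to obtain the one in free energy; margin 0.8 kcal/mol, as far as that range reaches from the median; the two margins come from how far the corrections scatter; the error of the level itself is in neither. The coarser rule, worked on this step, gives -13.5 kcal/mol where the calculation has -15.6 kcal/mol: 2.1 kcal/mol apart, outside the coarser rule's margin of 2.0 kcal/mol. The class's rule yields -31.6 kcal/mol plus 16.6 kcal/mol, that is -15.0 kcal/mol, and leaves 0.6 kcal/mol to the computed -15.6 kcal/mol: inside the class's margin of 0.8 kcal/mol; of the two the class's rule lands nearer.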